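Which bonds are made and broken in the step `C[C:6](C)=[O+:7][O-:8].CC(C)C[NH2:2]>>CC(C)C[NH:2][C:6](C)(C)[O:7][OH:8]`, and what do the drawn structures carry at the reacting atoms?

The step drawn here, read from left to right, is an addition of an N-H bond across a carbonyl oxide.

C6-N2 is a new bond, O8-H2 is a new bond, and N2-H2 breaks: two bonds form and one breaks. C6-O7 is drawn double on the left side and single on the right; it drops to a single bond.

The left side holds two molecules. The carbonyl oxide `C[C:6](C)=[O+:7][O-:8]` is a chain of C6, O7 and O8, with a positive formal charge on O7 and a negative formal charge on O8. At C6 it carries two methyl groups. The second molecule, `CC(C)C[NH2:2]`, is a primary amine: N2 bears an isobutyl group and two hydrogens, and H2 is one of those two.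

The right side holds one molecule, `CC(C)C[NH:2][C:6](C)(C)[O:7][OH:8]`, and it carries no formal charges. C6 is now a saturated carbon with single bonds to N2 and O7 besides its two methyl groups. N2 is a secondary amine nitrogen with one hydrogen left. O8 bears the former H2 and closes a hydroperoxide group.

Throughout this class two molecules become one; for both reaction energies the reactant side's energy is taken off the product side's: a difference between the separate, relaxed molecules of the two sides; energies, geometries and harmonic frequencies alike come from B3LYP-D3(BJ)/def2-SVP, gas phase; each species counts as an ideal gas at 1 atm, 298.15 K; what is called the entropy term is minus the temperature times the change of entropy: plus where entropy is lost, minus where it is gained. This step's reaction energy: -43.4 kcal/mol in electronic energy, -27.4 kcal/mol in free energy; the correction is +16.0 kcal/mol. The entropy term alone comes to +13.3 kcal/mol: the product is one molecule where two moved and turned freely, and that motion is now vibration; the rest of the correction, +2.7 kcal/mol, is zero-point energy and thermal enthalpy. Over 30,148 computed steps of every class in which two molecules become one (up to 28 non-hydrogen atoms), +18.1 kcal/mol is the median correction, and from +16.0 kcal/mol to +19.8 kcal/mol lie four in five; a step of an unknown class can go by the rule by the count of molecules: add 18.1 kcal/mol to its electronic reaction energy, with a margin of 2.1 kcal/mol. The margin is too narrow for some kinds of joining, though, whose correction is only about 15 kcal/mol. Among 41 counted steps of this class the median correction is +15.8 kcal/mol; +13.9 kcal/mol to +17.2 kcal/mol holds four in five; this step lies inside that range. The class's own rule puts the reaction energy in free energy of a further step of the class at its electronic reaction energy plus 15.8 kcal/mol, margin 1.9 kcal/mol, and at least four in five of the counted corrections lie that near the median; neither margin says how accurate a reaction energy is at this level: each measures the spread of the correction. For this step the count of molecules alone leads to -25.3 kcal/mol, the calculation to -27.4 kcal/mol: a gap of 2.1 kcal/mol, inside the count's margin of 2.1 kcal/mol. With the class's median instead, -43.4 kcal/mol plus 15.8 kcal/mol makes -27.6 kcal/mol, 0.2 kcal/mol away from the computed -27.4 kcal/mol, inside the class's margin of 1.9 kcal/mol; here the class's rule comes nearer.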